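Which bonds change in `C=[CH:5][CH:6](O)[CH2:2][C:7](=O)NN>>O[CH:6]=[CH2:2].C=[CH:5][C:7](=O)NN`, and how high is the barrier of this step? The new bond C7-C5 has to be made, the bonds C6-C5 and C2-C7 break, and C6-C2 rises to a double bond. The steps of its class are taken from two public data sets and computed anew: those in which the same pattern of bonds between the same elements forms, breaks and changes in order.

The reactant, `C=[CH:5][CH:6](O)[CH2:2][C:7](=O)NN`, is an open chain with no ring as drawn. At one end stands a vinyl group, its inner carbon C5 bearing one hydrogen and joined by a double bond to a terminal methylene carbon. C5 is bonded to C6, a carbon with one hydrogen and a hydroxyl group. C6 is bonded to C2, a methylene carbon, and C2 is bonded to C7. C7 is the carbonyl carbon of a hydrazide group: it bears a doubly bonded oxygen and a nitrogen that carries a second, terminal nitrogen. The four reacting atoms are all carbon and stand in a row, C5, C6, C2, C7, with C5 and C7 at the two ends. The two bonds that break are the end links of this row, and the new bond C7-C5 joins its ends. At the saddle point these reacting atoms form a ring of four atoms. No bond to hydrogen changes, the hydroxyl group remains on C6, and the carbonyl oxygen and the hydrazide nitrogens remain on C7.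

One reactant molecule gives two. `O[CH:6]=[CH2:2]` is vinyl alcohol: C6 now bears the hydroxyl group and a double bond to C2, which is a terminal methylene carbon here. `C=[CH:5][C:7](=O)NN` is the hydrazide of acrylic acid: the vinyl group, with C5 as its inner carbon, now stands on C7 in the place of C2.

Counted from the minimum at the reactant end of the path: electronic energies, gas phase, geometries from B3LYP-D3(BJ)/def2-SVP throughout. Between M06-2X/def2-TZVP and ωB97M-V/def2-TZVP this step's barrier moves by -0.4 kcal/mol: from 90.4 kcal/mol to 90.0 kcal/mol. Among the 413 steps of its class computed alike the median move is +0.6 kcal/mol; between -0.9 kcal/mol and +1.7 kcal/mol lie eight of ten: this step lies inside that span. For a next step of this class computed alike: add the class's median to the barrier at M06-2X/def2-TZVP and allow for 1.5 kcal/mol: in eight of ten or more of these steps the sum lay that near the barrier at ωB97M-V/def2-TZVP. On this step itself 90.4 kcal/mol with the median added gives 91.0 kcal/mol, 1.0 kcal/mol from the 90.0 kcal/mol at ωB97M-V/def2-TZVP: within that allowance; with nothing added the two barriers lie 0.4 kcal/mol apart; this step is itself among the 413 steps counted.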